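Take a pencil and read the drawing of `O=[C:8]1[CH2:4][CH:7]=[C:9](C(F)(F)F)[CH2:6][O:2]1` with me. The ring has six atoms: C8, C4, C7, C9, C6 and O2. C8 carries the carbonyl oxygen and is bonded to the ring oxygen O2, and these atoms make up the ester group. On one side of that group stands C4, a methylene group bonded to the carbonyl carbon. On the other side, O2 is bonded to C6, a further methylene group. Between these two methylene groups lies the double bond C7-C9. C7 carries one hydrogen, and C9 carries the trifluoromethyl group.

What has to happen to reach `O=[C:8]=[O:2]` and `[CH2:4]=[CH:7][C:9](=[CH2:6])C(F)(F)F`? Two ring bonds break, C4-C8 and C6-O2. The fragment that leaves is carbon dioxide, and in it O2-C8 rises to a double bond. In the carbon chain that stays behind, C4-C7 rises to a double bond, C9-C6 rises to a double bond, and C7-C9 drops to a single bond.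

What would you forecast from these structures alone? The forecaster reasoned that this cycloreversion would pass through one transition state in a single stage. It reasoned that C6-O2 would be the weaker of the two breaking bonds and would lengthen ahead of C4-C8. It also thought, mistakenly, that O2 would stabilise partial positive character at C6 as the new double bond to C9 developed; O2 is in fact the leaving atom and draws electrons away from C6. The forecaster judged the loss of carbon dioxide to be very favourable, and it expected the transition state near the middle of the path with the ring partly opened. The forecaster reasoned that the trifluoromethyl group on C9 would raise the barrier slightly, and it guessed a figure for the electronic barrier.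

Now follow the atoms along the path. What follows is electronic energy at B3LYP-D3(BJ)/def2-SVP in the gas phase wherever nothing else is named, with each barrier counted from the minimum at the reactant end of the path. Bond orders are Wiberg bond orders in the IAO basis and charges are IAO charges.

Where do the two ring bonds that must break stand near the start of the stretch? 5% into the stretch of the path in which the bonds change, the electronic energy at B3LYP-D3(BJ)/def2-SVP in the gas phase stands at 14.7 kcal/mol above the minimum at the reactant end of the path; C4-C8 is 1.54 Å long (bond order 0.92), C6-O2 is 1.62 Å long (0.85).

Next, how high is the pass? The calculation puts it at a barrier of 42.2 kcal/mol in electronic energy above the minimum at the reactant end of the path at B3LYP-D3(BJ)/def2-SVP in the gas phase. Beside it stands a barrier of 46.9 kcal/mol in electronic energy above the minimum at the reactant end of the path at ωB97M-V/def2-TZVP//B3LYP-D3(BJ)/def2-SVP in the gas phase. The blind forecast of 42.0 kcal/mol for the barrier in electronic energy above the minimum at the reactant end of the path at B3LYP-D3(BJ)/def2-SVP in the gas phase was 0.2 kcal/mol too low, which counts as a hit.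

Where along the path does the summit lie? The transition state comes at 51% of the stretch of the path in which the bonds change. The blind forecast that the transition state would be central holds: judged by how far the bond changes have come, the transition state is central.

Do the two breaking bonds change one after the other? C6-O2 is half changed at 42% of the stretch of the path in which the bonds change, and C4-C8 is half changed at 56% of that stretch. C6-O2 is further along than C4-C8 at the transition state. On the sequence of the two, the blind forecast that C6-O2 would change before C4-C8 along the path has the numbers leaning in its favour: they put C6-O2 ahead, though not by enough on every measure for a firm call.

Now go past the summit and look at the same two bonds again, with the carbon dioxide fragment on its way out: 77% into the stretch of the path in which the bonds change, the electronic energy at B3LYP-D3(BJ)/def2-SVP in the gas phase stands at 31.6 kcal/mol above the minimum at the reactant end of the path; C4-C8 is 2.13 Å long (bond order 0.21), C6-O2 is 2.27 Å long (0.08).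

And how many stages does all of this take? The blind forecast that the path would run in one stage holds: the path has a single stage.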